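Start with what is drawn and trust nothing else yet. In `CN=[C:3]=[N:8]COC` the central carbon C3 stands between two nitrogens: N8 carries the methoxymethyl group and the other nitrogen carries a methyl group. In `C[C:9](=[O:4])[OH:6]` the carbon C9 carries a methyl group, the carbonyl oxygen O4 and the oxygen O6, and H6 sits on O6. The reaction as drawn is `CN=[C:3]=[N:8]COC.C[C:9](=[O:4])[OH:6]>>C/N=[C:3](/[NH:8]COC)[O:4][C:9](C)=[O:6]`. The step drawn here, read from left to right, is an addition of a carboxylic acid to a carbodiimide over a ring of six, giving the O-acylisourea. Two bonds form, N8-H6 and C3-O4, and one breaks, O6-H6. In the drawing, C9-O6 rises to a double bond, while O4-C9 and N8-C3 each drop to a single bond.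

The forecaster pictured the ring atoms already arranged in the complex of the two partners. It reasoned that this arrangement would keep the barrier down. The forecaster thought N8 basic enough to take H6 from the acidic O6. It expected the proton to move first, with N8-H6 changing before O6-H6 and C3-O4 coming behind. The proton's move would then draw O4 onto C3, in the forecaster's view. The transition state should be central and the path should have a single stage.

Now to the calculation, and to its terms. Energies are given in electronic energy at B3LYP-D3(BJ)/def2-SVP in the gas phase, unless something else is named, and a barrier is counted from the complex of the two partners. Bond orders are Wiberg bond orders in the IAO basis.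

Where does the transition state lie? The transition state comes at 38% of the stretch of the path in which the bonds change. And what do H6 and O4 look like at that point? At 38% of the stretch of the path in which the bonds change the electronic energy at B3LYP-D3(BJ)/def2-SVP in the gas phase is 15.0 kcal/mol above the complex of the two partners, with N8-H6 at 1.16 Å (bond order 0.56), C3-O4 at 2.11 Å (0.22), O6-H6 at 1.35 Å (0.31).

How high is the climb? It comes to a barrier of 17.0 kcal/mol in electronic energy above the complex of the two partners at ωB97M-V/def2-TZVP//B3LYP-D3(BJ)/def2-SVP in the gas phase. Beside it stands a barrier of 15.0 kcal/mol in electronic energy above the complex of the two partners at B3LYP-D3(BJ)/def2-SVP in the gas phase. The blind forecast of 15.0 kcal/mol for the barrier in electronic energy above the complex of the two partners at B3LYP-D3(BJ)/def2-SVP in the gas phase was exactly right, which counts as a hit.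

Does C3-O4 keep pace with the proton on its way to N8? Along the path C3-O4 lags behind N8-H6. Concerning the two bonds at H6, the blind forecast that N8-H6 would change before O6-H6 along the path does not hold: along the path O6-H6 and N8-H6 change together. The blind forecast that the transition state would be central holds: the three forming and breaking bonds have made 49% of their change in bond order at the transition state, on average: by that measure (under 40% early, over 60% late) it is central; where it lies on the way, in per cent of the stretch, is another measure. On the shape of the path, the blind forecast that the path would run in one stage holds: the path has a single stage.

And how does C3-O4 stand further along? At 76% of the stretch of the path in which the bonds change the electronic energy at B3LYP-D3(BJ)/def2-SVP in the gas phase is 6.3 kcal/mol above the complex of the two partners, with N8-H6 at 1.03 Å (bond order 0.78), C3-O4 at 1.65 Å (0.67), O6-H6 at 1.65 Å (0.11). At 76% of that stretch the path is not yet at its end: the energy there lies 11.5 kcal/mol above the minimum at the product end of the path. For the step as drawn, the calculation gives a reaction energy of -5.2 kcal/mol in electronic energy between the minima at the two ends of the path at B3LYP-D3(BJ)/def2-SVP in the gas phase.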